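`[H]/[N:4]=[C:8](\[C:1]#N)[C:6](N)=[C:9](N)N`

Two bonds carry this step: C9-C1 forms and C8-C1 breaks. C1 is the carbon of the cyano group, and in the starting material `[H]/[N:4]=[C:8](\[C:1]#N)[C:6](N)=[C:9](N)N` it sits on C8, the carbon that is doubly bonded to N4. C8 is joined to C6, which bears an amino group, and C6 is doubly bonded to C9, which bears two amino groups. In the product `N#[C:1][C:9](N)(N)[C:6](N)=[C:8]=[NH:4]` the cyano group stands on C9, next to those two amino groups. The whole change reads `[H]/[N:4]=[C:8](\[C:1]#N)[C:6](N)=[C:9](N)N>>N#[C:1][C:9](N)(N)[C:6](N)=[C:8]=[NH:4]`.

The drawn structures show what goes along with the move. C6-C9 drops to a single bond, and C6-C8 rises to a double bond, so C8 ends up with a double bond on each side, one to C6 and one to N4. The cyano carbon has to leave one end of the three-carbon chain and arrive at the other end. At the saddle point the reacting atoms form a ring of four atoms.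

The saddle point and the minima on both sides of it were optimised at B3LYP-D3(BJ)/def2-SVP in the gas phase. The other levels are single points on those same geometries. Two things are open for a chemist who wants to use such a number. How high is the climb for moving a cyano group through a four-membered ring? And how much does the answer move when the level changes?

A word on conventions comes before any energy: energies are given in electronic energy at B3LYP-D3(BJ)/def2-SVP in the gas phase, unless something else is named, and a barrier is counted from the minimum at the reactant end of the path.

For the climb, on the geometries optimised at B3LYP-D3(BJ)/def2-SVP, the saddle point's and those of the minima on both sides, the barrier in electronic energy above the minimum at the reactant end of the path in the gas phase comes to 65.5 kcal/mol at B3LYP-D3(BJ)/def2-SVP, 65.8 kcal/mol at M06-2X/def2-TZVP and 63.3 kcal/mol at ωB97M-V/def2-TZVP.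

Next comes the energy of the product against the starting material. At the geometry's own level the calculation gives a reaction energy in electronic energy between the minima at the two ends of the path at B3LYP-D3(BJ)/def2-SVP in the gas phase that comes to 33.6 kcal/mol. The next level gives a reaction energy in electronic energy between the minima at the two ends of the path at M06-2X/def2-TZVP//B3LYP-D3(BJ)/def2-SVP in the gas phase that comes to 28.3 kcal/mol. The third gives a reaction energy in electronic energy between the minima at the two ends of the path at ωB97M-V/def2-TZVP//B3LYP-D3(BJ)/def2-SVP in the gas phase that comes to 27.7 kcal/mol.

Now the shifts of the barrier against the geometry's own level, in the same order. According to the calculation, in electronic energy in the gas phase, the change from B3LYP-D3(BJ)/def2-SVP to M06-2X/def2-TZVP//B3LYP-D3(BJ)/def2-SVP moves the barrier, counted from the minimum at the reactant end of the path, by 0.3 kcal/mol, which counts as about the same. For the third level, in electronic energy in the gas phase, the change from B3LYP-D3(BJ)/def2-SVP to ωB97M-V/def2-TZVP//B3LYP-D3(BJ)/def2-SVP lowers the barrier, counted from the minimum at the reactant end of the path, by 2.2 kcal/mol.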